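Which bonds change when this four-membered ketone opens, and what sits at the atoms involved?

Start with the groups on the reacting atoms in `CO[C@H:1]1[CH:8]=[C:5](c2ccccn2)[C:6]1=O`. C1 carries a methoxy group and one hydrogen, and it is a stereocentre as drawn. C8 carries one hydrogen. C5 carries a pyridine ring, joined through the ring carbon next to the nitrogen. C6 is the ketone carbon. The product side is `CO/[CH:1]=[CH:8]\[C:5](c1ccccn1)=[C:6]=O`. As drawn, from left to right, this step is an electrocyclic ring opening of a cyclobutenone to a vinylketene.

Now take the bonds in turn. The reactant is a four-membered carbon ring holding a ketone and one ring double bond. C6-C1, the ring bond between the ketone carbon and the carbon bearing the methoxy group, breaks, and an open chain of four carbons remains, running C1, C8, C5, C6. No new connection between atoms appears. C8-C1 rises to a double bond, drawn with the methoxy group and C5 cis across it. C5-C8 drops to a single bond. C6-C5 rises to a double bond, and C6 stands double-bonded to both C5 and its oxygen as the ketene carbon. C1 is a stereocentre no longer: it is now a doubly bonded carbon with oxygen, hydrogen and C8 as its neighbours.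

Electronic energies in the gas phase are used throughout; each reaction energy is taken between the reactant and the product, each at its lowest located minimum; one set of geometries, optimised at B3LYP-D3(BJ)/def2-SVP, serves both levels. At M06-2X/def2-TZVP this step's reaction energy is -6.1 kcal/mol; at ωB97M-V/def2-TZVP it is -3.4 kcal/mol, a shift of +2.7 kcal/mol. Among the 919 steps counted for this class, the shift has its median at +2.5 kcal/mol; +2.0 kcal/mol to +3.1 kcal/mol holds eight of ten; this step, one of those counted, lies inside that span. Given a further step of the class, the reaction energy at ωB97M-V/def2-TZVP is estimated as the one at M06-2X/def2-TZVP plus 2.5 kcal/mol, give or take 0.6 kcal/mol (how far that span reaches from its median); it is the shift's spread that the margin measures: how near either level comes to the true value is another matter. Applied to this step, the rule turns -6.1 kcal/mol into -3.6 kcal/mol (plus 2.5 kcal/mol), against -3.4 kcal/mol at ωB97M-V/def2-TZVP; the two values lie 0.2 kcal/mol apart, inside the margin.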